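Which bonds have to be made and broken in `C[C:3]#[N+:6][O-:4].FC(F)(F)Oc1ccc([C:2]#[N:7])cc1>>C[c:3]1[n:6][o:4][c:2](-c2ccc(OC(F)(F)F)cc2)[n:7]1`, and what does the calculation give for the barrier of this step and for its class? As drawn, from left to right, this step is a 1,3-dipolar cycloaddition of a nitrile oxide to a cyano group. Two bonds have to be made, C3-N7 and O4-C2, and no bond has to be broken outright. One reactant is the nitrile oxide: a methyl group on C3, a triple bond from C3 to N6, and a single bond from N6 to O4, with the formal positive charge on N6 and the formal negative charge on O4. The other reactant is a benzene ring with two groups para to each other: the cyano group, made up of C2 and N7, and a trifluoromethoxy group, bound to the ring through its oxygen. C2 is joined to a ring carbon, and N7 is a terminal nitrogen with no substituent. C3-N7 joins the carbon end of the nitrile oxide to the nitrogen of the cyano group, and O4-C2 joins the oxygen end to the cyano carbon. The product is a neutral oxadiazole, a five-membered ring running C3, N6, O4, C2, N7 and back to C3, with neither formal charge left. C3-N6 and N7-C2, each drawn triple in its reactant, are drawn as ring bonds of that oxadiazole. The structures are the gas-phase ones throughout, and a solvent model is laid on them in single-point calculations; barriers are told in electronic energy, at B3LYP-D3(BJ)/def2-SVP; the zero of every barrier is the separated molecules. From the gas phase to a conductor-like polarizable continuum model of acetonitrile this step's barrier goes from 9.5 kcal/mol to 14.3 kcal/mol, a shift of +4.8 kcal/mol with the change of medium. Among the steps counted for the class, 66 in all, the shifts centre on a median of +3.7 kcal/mol, with eight of ten inside +2.7 kcal/mol to +5.1 kcal/mol; this step belongs to those counted and lies within that span. With a further step of the class in view, the barrier in the gas phase plus 3.7 kcal/mol serves as the estimate of the one in the conductor-like model of acetonitrile, in most cases within 1.4 kcal/mol (so far does the span reach from its median); no error of a continuum model is in that margin, only the spread of the shift. On the present step 9.5 kcal/mol plus 3.7 kcal/mol comes out at 13.2 kcal/mol; computed in the conductor-like model of acetonitrile, the barrier is 14.3 kcal/mol, and that leaves 1.1 kcal/mol, inside the margin; with nothing added the gap would be 4.8 kcal/mol.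

How often such an estimate holds was counted on some computed cases of the class; for further cases it may hold less often.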